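Start with the two molecules on the left. In `CC[C:8]#[N+:3][CH2-:1]` an ethyl group sits on C8, next to N3, and the other end of the chain, C1, is a methylene carbon with two hydrogens. In `COC[C:5]#[N:6]` a methoxymethyl group sits on C5, whose other neighbour is N6, and N6 carries no further group. The step as drawn is `CC[C:8]#[N+:3][CH2-:1].COC[C:5]#[N:6]>>CC[C:8]1=[N:3][CH2:1][N:6]=[C:5]1COC`. As drawn, from left to right, this step is a 1,3-dipolar cycloaddition of a nitrile ylide to a nitrile. The ylide has a formal plus on N3, a formal minus on C1, and a triple bond from C8 to N3. The nitrile is neutral, with its triple bond between C5 and N6. The product `CC[C:8]1=[N:3][CH2:1][N:6]=[C:5]1COC` is also neutral: a five-membered ring of three carbons and two nitrogens, with two carbon-nitrogen double bonds. Going round it, the atoms run C8, N3, C1, N6, C5 and back to C8. Two new bonds appear: C8-C5 joins the two carbons that carry the side chains, and C1-N6 joins the methylene carbon to the nitrile nitrogen. C5-N6 drops to a double bond, and C8 now has a double bond to N3. As drawn, no bond breaks outright. C1 is the one ring carbon with hydrogens on it, and it stands between the two nitrogens.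

One set of geometries, optimised at B3LYP-D3(BJ)/def2-SVP, serves both levels; reaction energies are differences between the separate, relaxed molecules of the two sides; electronic energies in the gas phase are used throughout. This step's reaction energy reads -64.5 kcal/mol at B3LYP-D3(BJ)/def2-SVP and -58.3 kcal/mol at B3LYP-D3(BJ)/def2-TZVP: the reaction energy shifts by +6.2 kcal/mol. Among the 39 steps counted for this class, the median shift is +6.0 kcal/mol and eight of ten fall between +5.2 kcal/mol and +6.6 kcal/mol; among those counted, this step lies inside that span. Given a further step of the class, the reaction energy at B3LYP-D3(BJ)/def2-TZVP is estimated as the one at B3LYP-D3(BJ)/def2-SVP plus 6.0 kcal/mol, give or take 0.8 kcal/mol (how far the span above reaches from its median); that margin is on the change of level alone. Worked on this step, -64.5 kcal/mol plus 6.0 kcal/mol makes -58.5 kcal/mol, against -58.3 kcal/mol at B3LYP-D3(BJ)/def2-TZVP; the difference, 0.2 kcal/mol, is inside the margin. On the same geometries the more reliable ωB97M-V/def2-TZVP gives this step a reaction energy of -67.3 kcal/mol.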